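Which bonds change, and between which atoms, when the step `C[C@@H:2]1[CH:7]=[C:5](OC(F)(F)F)[CH2:8][N:3]=[N:4]1>>C/[CH:2]=[CH:7]/[C:5](OC(F)(F)F)=[CH2:8].[N:3]#[N:4]` is read from left to right? C2-N4 and C8-N3 have to break, and the drawing joins no pair of atoms that was unbonded on the left. The step drawn here, read from left to right, is a retro-Diels-Alder loss of dinitrogen from a 3,6-dihydropyridazine to a diene. The reactant `C[C@@H:2]1[CH:7]=[C:5](OC(F)(F)F)[CH2:8][N:3]=[N:4]1` is a six-membered ring of four carbons and two neighbouring nitrogens, with two double bonds in the ring, one between two carbons and one between the nitrogens. N3 and N4 share the nitrogen double bond, N3 carries C8 and N4 carries C2, while C7 and C5 share the carbon double bond. C2 is a stereocentre that bears a methyl group and one hydrogen. C8 is a methylene carbon, C7 bears one hydrogen, and C5 bears a trifluoromethoxy group through its oxygen. Two molecules stand on the right. One is dinitrogen, `[N:3]#[N:4]`, in which N3-N4 rises to a triple bond. The other is the open-chain diene `[CH2:8]=[C:5](/[CH:7]=[CH:2]/C)OC(F)(F)F`, with C2, C7, C5 and C8 in a row. C2-C7 rises to a double bond, drawn trans, with the methyl group and C5 on opposite sides, and the stereocentre at C2 is gone. C5-C8 rises to a double bond with a methylene end, and C7-C5 drops to a single bond. The comparison is of electronic energies in the gas phase; each reaction energy is taken between the separate, relaxed molecules of the two sides; both levels are run on one set of geometries, from B3LYP-D3(BJ)/def2-SVP. This step's reaction energy reads -34.0 kcal/mol at B3LYP-D3(BJ)/def2-SVP and -39.9 kcal/mol at B3LYP-D3(BJ)/def2-TZVP: the reaction energy shifts by -5.9 kcal/mol. For this class (345 counted steps), the shift has its median at -6.1 kcal/mol; -6.6 kcal/mol to -5.5 kcal/mol holds eight of ten; among those counted, this step lies inside that span. On a further step of the class, the estimate of the reaction energy at B3LYP-D3(BJ)/def2-TZVP is the value at B3LYP-D3(BJ)/def2-SVP less 6.1 kcal/mol; the margin is 0.6 kcal/mol, as far as that span reaches from the median; it is the shift's spread that the margin measures: how near either level comes to the true value is another matter. For this step the rule yields -34.0 kcal/mol less 6.1 kcal/mol, that is -40.1 kcal/mol, where B3LYP-D3(BJ)/def2-TZVP gives -39.9 kcal/mol; the difference, 0.2 kcal/mol, is inside the margin.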